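The two partners are `CC[S-:1]` and `C[CH:5](C)[S+:7](C)C`. In the anion, S1 carries the formal negative charge and is bonded to one ethyl group. In the cation, S7 carries the formal positive charge and holds three carbon substituents: two methyl groups and C5. C5 itself is a secondary carbon, joined to two methyl groups, one hydrogen and S7.

The products are `CC[S:1][CH:5](C)C` and `C[S:7]C`. Reading the two sides against each other, S1-C5 forms and C5-S7 breaks. Nothing else in the drawn structures is altered; the ethyl group stays on S1, the two methyl groups stay on S7, and both products are neutral.

Three things are open. Where do S1 and S7 stand relative to C5 at the points along the way? Where on the path does the transition state lie? How high is the barrier?

To speak of the bonds a measure is needed: charges are IAO charges and bond orders are Wiberg bond orders in the IAO basis. For the energies, the level is B3LYP-D3(BJ)/ma-def2-SVP (with p functions on hydrogen) in a conductor-like polarizable continuum model of acetonitrile and the energies are given in electronic energy, unless something else is named; a barrier is counted from the complex of the two partners; the geometries were optimised in that medium too.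

Start at the reactant end and look at the two sulfur atoms on either side of C5. There, 3% into the stretch of the path in which the bonds change, the electronic energy at B3LYP-D3(BJ)/ma-def2-SVP (with p functions on hydrogen) in a conductor-like polarizable continuum model of acetonitrile stands at 9.0 kcal/mol above the complex of the two partners; S1-C5 is 3.16 Å long (bond order 0.04), C5-S7 is 2.01 Å long (0.83).

Is there any resting place between the two ends, or one continuous passage? In the calculation, the path has a single stage.

The next thing to locate is the top of the profile. Along the computed path, the transition state lies at 38% of the stretch of the path in which the bonds change. As for its character, judged by how far the bond changes have come, the transition state is central.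

How do the two changing bonds each move through their own change? For the bond to the departing sulfur, C5-S7 reaches half of its change at 36% of the stretch of the path in which the bonds change. For the bond to the incoming sulfur, S1-C5 reaches half of its change at 53% of that stretch.

Now look again at C5 and its two sulfur neighbours, this time on the product side of the top. Here 52% into the stretch of the path in which the bonds change, the electronic energy at B3LYP-D3(BJ)/ma-def2-SVP (with p functions on hydrogen) in a conductor-like polarizable continuum model of acetonitrile stands at 15.9 kcal/mol above the complex of the two partners; S1-C5 is 2.67 Å long (bond order 0.48), C5-S7 is 2.56 Å long (0.26).

What remains is the height of the climb. The path's own profile yields a barrier in electronic energy above the complex of the two partners at B3LYP-D3(BJ)/ma-def2-SVP (with p functions on hydrogen) in a conductor-like polarizable continuum model of acetonitrile that comes to 17.6 kcal/mol. A second treatment of the energy on the same geometries gives a barrier in electronic energy above the complex of the two partners at ωB97M-V/def2-TZVP//B3LYP-D3(BJ)/ma-def2-SVP (with p functions on hydrogen) in a conductor-like polarizable continuum model of acetonitrile that comes to 24.0 kcal/mol.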